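Start with the drawing. The first molecule, `COc1cc[n:6]cc1`, is a six-membered ring carrying a methoxy group. Its ring nitrogen, N6, stands straight across the ring from that group and has no substituent of its own. The second molecule, `Fc1ccc([CH2:8][Br:7])cc1`, is a benzene ring with fluorine at one end and a one-carbon side chain at the opposite end. That side-chain carbon, C8, is a methylene group joined to the ring and to Br7.

As drawn, the step runs `COc1cc[n:6]cc1.Fc1ccc([CH2:8][Br:7])cc1>>COc1cc[n+:6]([CH2:8]c2ccc(F)cc2)cc1.[Br-:7]`. As drawn, from left to right, this step is a Menshutkin-type alkylation of an azine or azole at nitrogen by an alkyl halide. N6-C8 forms and C8-Br7 breaks. N6 carries a formal positive charge in the product, and bromine ends up as a free anion.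

The forecaster reasoned that the methoxy group would push electron density onto N6 and make it a better nucleophile. It reasoned that a benzylic carbon with bromide as the leaving group would also favour the attack. The forecaster expected a barrier somewhat below that of plain pyridine with a simple alkyl bromide. For the overall change it expected the two solvated ions to lie below the neutral starting molecules.

A synthetic chemist asks one thing of a drawing like this: how high is the climb? Several numbers can answer that for one and the same saddle point, so it pays to walk through them in order. Unless something else is named, an energy here is an electronic energy at ωB97M-V/def2-TZVP on geometries from B3LYP-D3(BJ)/ma-def2-SVP (with p functions on hydrogen) in a conductor-like polarizable continuum model of acetonitrile and a barrier is counted from the separated molecules; the geometries were optimised in that medium too. For this step, the calculation arrives at a barrier that comes to 11.4 kcal/mol in electronic energy above the separated molecules at ωB97M-V/def2-TZVP//B3LYP-D3(BJ)/ma-def2-SVP (with p functions on hydrogen) in a conductor-like polarizable continuum model of acetonitrile. On the height of the climb, the blind forecast of 19.0 kcal/mol for the barrier in electronic energy above the separated molecules at ωB97M-V/def2-TZVP//B3LYP-D3(BJ)/ma-def2-SVP (with p functions on hydrogen) in a conductor-like polarizable continuum model of acetonitrile came out 7.6 kcal/mol too high.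

Now the kinds of energy, one at a time, beginning with the vibrations at absolute zero. The barrier, counted from the separated molecules, moves by 0.2 kcal/mol when electronic energy with zero-point energy takes the place of electronic energy at B3LYP-D3(BJ)/ma-def2-SVP (with p functions on hydrogen) in a conductor-like polarizable continuum model of acetonitrile: the two values count as about the same.

The enthalpy of activation is the heat content of the saddle point minus that of the separated starting molecules, with vibrational and thermal terms counted in. For this step the figure is a barrier that comes to 12.1 kcal/mol in enthalpy above the separated molecules at ωB97M-V/def2-TZVP//B3LYP-D3(BJ)/ma-def2-SVP (with p functions on hydrogen) in a conductor-like polarizable continuum model of acetonitrile.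

Free energy comes next, and the harmonic treatment gives a barrier that comes to 22.5 kcal/mol in free energy (harmonic, 1 atm) above the separated molecules at ωB97M-V/def2-TZVP//B3LYP-D3(BJ)/ma-def2-SVP (with p functions on hydrogen) in a conductor-like polarizable continuum model of acetonitrile. The barrier, counted from the separated molecules, rises by 11.1 kcal/mol when free energy (harmonic, 1 atm) takes the place of electronic energy at B3LYP-D3(BJ)/ma-def2-SVP (with p functions on hydrogen) in a conductor-like polarizable continuum model of acetonitrile. Handling the low modes after Grimme gives a barrier that comes to 24.4 kcal/mol in free energy (low modes after Grimme, 1 atm) above the separated molecules at ωB97M-V/def2-TZVP//B3LYP-D3(BJ)/ma-def2-SVP (with p functions on hydrogen) in a conductor-like polarizable continuum model of acetonitrile.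

The standard state is the last choice of this kind. The harmonic figure on the molar standard state is a barrier that comes to 20.6 kcal/mol in free energy (harmonic, 1 M) above the separated molecules at ωB97M-V/def2-TZVP//B3LYP-D3(BJ)/ma-def2-SVP (with p functions on hydrogen) in a conductor-like polarizable continuum model of acetonitrile. With Grimme's low modes on that same molar state, the number is a barrier that comes to 22.6 kcal/mol in free energy (low modes after Grimme, 1 M) above the separated molecules at ωB97M-V/def2-TZVP//B3LYP-D3(BJ)/ma-def2-SVP (with p functions on hydrogen) in a conductor-like polarizable continuum model of acetonitrile.

Next comes the method itself. Level after level on the same structures (the saddle point and the minima on both sides, from B3LYP-D3(BJ)/ma-def2-SVP (with p functions on hydrogen)), the barrier in electronic energy above the separated molecules in a conductor-like polarizable continuum model of acetonitrile reads 4.6 kcal/mol at B3LYP-D3(BJ)/ma-def2-SVP (with p functions on hydrogen), 5.8 kcal/mol at B3LYP-D3(BJ)/def2-TZVP, 9.3 kcal/mol at PBE0-D3(BJ)/def2-TZVP and 11.4 kcal/mol at ωB97M-V/def2-TZVP.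

Where does the step lead once the bromide has gone? The optimisation itself returns a reaction energy of -22.2 kcal/mol in electronic energy between the minima at the two ends of the path at B3LYP-D3(BJ)/ma-def2-SVP (with p functions on hydrogen) in a conductor-like polarizable continuum model of acetonitrile. The single-point energies give a reaction energy of -19.8 kcal/mol in electronic energy between the minima at the two ends of the path at ωB97M-V/def2-TZVP//B3LYP-D3(BJ)/ma-def2-SVP (with p functions on hydrogen) in a conductor-like polarizable continuum model of acetonitrile. The two separate sides come to a reaction energy of -19.7 kcal/mol in electronic energy between the separate, relaxed molecules of the two sides at ωB97M-V/def2-TZVP//B3LYP-D3(BJ)/ma-def2-SVP (with p functions on hydrogen) in a conductor-like polarizable continuum model of acetonitrile. The blind forecast of -10.0 kcal/mol for the reaction energy in electronic energy between the separate, relaxed molecules of the two sides at ωB97M-V/def2-TZVP//B3LYP-D3(BJ)/ma-def2-SVP (with p functions on hydrogen) in a conductor-like polarizable continuum model of acetonitrile came out 9.7 kcal/mol too high.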